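`C[CH:6]1[O:2][CH2:9][CH2:8]1`

The bonds of this step change in a ring of four reacting atoms at the saddle point, C6, O2, C9 and C8: `C[CH:6]1[O:2][CH2:9][CH2:8]1>>C[CH:6]=[O:2].[CH2:9]=[CH2:8]`. What changes in this step is this: a carbon-carbon bond breaks, a carbon-oxygen bond breaks, a carbon-carbon single bond becomes a double bond and a carbon-oxygen single bond becomes a double bond; the class of this step holds steps that start from one molecule, taken from two public data sets and computed anew, that share one pattern of such changes with it. Of a structure only the changing bonds, and which of them have an atom in common, decide on membership; 9 non-hydrogen atoms is the largest member's size.

The reactant `C[CH:6]1[CH2:8][CH2:9][O:2]1` is an oxetane carrying one methyl group, a saturated four-membered ring of one oxygen and three carbons. Going round it, O2 is bonded to C6 and to C9, C9 to C8, and C8 to C6. C6 bears the methyl group and one hydrogen, and it is the only branched ring carbon. C8 and C9 are methylene carbons with two hydrogens each, and O2 bears nothing beyond its two ring bonds. Neither the reactant nor either product carries a formal charge. The two bonds that break, C6-C8 and C9-O2, lie on opposite sides of the ring and share no atom. The other two ring bonds, C9-C8 and C6-O2, each rise to a double bond. One molecule becomes two, and the ring is gone. What is new is the carbon-oxygen double bond of acetaldehyde `C[CH:6]=[O:2]`, where C6 now bears the methyl group, one hydrogen and a doubly bonded O2, and the carbon-carbon double bond of ethene `[CH2:9]=[CH2:8]`, whose C8 and C9 each bear two hydrogens.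

Measured from the minimum at the reactant end of the path, the two barriers share one level, B3LYP-D3(BJ)/def2-SVP, which also gave geometries and harmonic frequencies; the gas counts as ideal, 1 atm, 298.15 K; in this class one molecule passes through the saddle point. A free energy of activation holds more than the electronic barrier: the changes in zero-point energy and thermal enthalpy, and the entropy change times minus the temperature. This step's barrier: 64.6 kcal/mol in electronic energy, 60.3 kcal/mol in free energy; the correction is -4.3 kcal/mol. -0.9 kcal/mol is the entropy term by itself: translation and nearly all rotation of the single molecule carry through to the saddle point unchanged. 90 steps counted for the class: a median correction of -3.5 kcal/mol, four in five between -4.6 kcal/mol and -2.7 kcal/mol; this step's correction lies inside that range. The rule to carry over: electronic barrier less 3.5 kcal/mol gives the barrier in free energy, within 1.1 kcal/mol for at least four in five counted steps. For this step the median correction gives 61.1 kcal/mol, the computed barrier 60.3 kcal/mol: a gap of 0.8 kcal/mol, inside the margin.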